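I start with the bonds that have to change in `CO[C:8]1=[N:9][C@@H:2](C[Si](C)(C)C)[CH2:6]1>>CO[C:8](/[N:9]=[CH:2]/C[Si](C)(C)C)=[CH2:6]`. C6-C2 breaks. C6-C8 rises to a double bond. N9-C2 rises to a double bond. C8-N9 drops to a single bond. That makes one bond broken, none formed and three changed in order.

I read the two sides again to be sure of this. The left side, `CO[C:8]1=[N:9][C@@H:2](C[Si](C)(C)C)[CH2:6]1`, has a ring of four atoms: C8, N9, C2 and C6. C8 carries the methoxy group. C2 carries the trimethylsilylmethyl group and one hydrogen. C6 is the ring methylene. The right side, `[CH2:6]=[C:8](/[N:9]=[CH:2]/C[Si](C)(C)C)OC`, has no ring. C6 is now a methylene end on C8, C8 still bears the methoxy group, and N9 links C8 to C2. The silicon-bearing group stays on C2.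

The step drawn here, read from left to right, is a four-electron ring opening of a 1-azetine.

I hold one set of structures from here on. The saddle point and the minima on both sides were optimised at B3LYP-D3(BJ)/def2-SVP. Every other level in this account is a single point on those geometries.

Three questions stay open. How high is the saddle point above the reactant? How far does that figure differ from one level to the next? And does the reaction energy keep one sign across the levels?

What follows is electronic energy at B3LYP-D3(BJ)/def2-SVP in the gas phase wherever nothing else is named, with each barrier counted from the reactant at its lowest located minimum.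

I take the differences before the barriers themselves, going through the other levels name by name. For the opening pair, which share one name and differ in basis set, set against B3LYP-D3(BJ)/def2-SVP, M06-2X/6-311+G(d,p)//B3LYP-D3(BJ)/def2-SVP raises the barrier, counted from the reactant at its lowest located minimum, by 3.6 kcal/mol, both in electronic energy in the gas phase. Keeping that name and changing the basis set, set against B3LYP-D3(BJ)/def2-SVP, M06-2X/6-31G(d)//B3LYP-D3(BJ)/def2-SVP raises the barrier, counted from the reactant at its lowest located minimum, by 5.0 kcal/mol, both in electronic energy in the gas phase. The next name stands alone here, and set against B3LYP-D3(BJ)/def2-SVP, ωB97M-V/def2-TZVP//B3LYP-D3(BJ)/def2-SVP raises the barrier, counted from the reactant at its lowest located minimum, by 3.5 kcal/mol, both in electronic energy in the gas phase. Two levels remain, and they share one name: set against B3LYP-D3(BJ)/def2-SVP, ωB97X-D/6-311+G(d,p)//B3LYP-D3(BJ)/def2-SVP raises the barrier, counted from the reactant at its lowest located minimum, by 4.9 kcal/mol, both in electronic energy in the gas phase. For the second of that pair, set against B3LYP-D3(BJ)/def2-SVP, ωB97X-D/def2-SVP//B3LYP-D3(BJ)/def2-SVP raises the barrier, counted from the reactant at its lowest located minimum, by 5.9 kcal/mol, both in electronic energy in the gas phase.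

Now the barriers themselves, in the same order, with the geometry's own level at the head. The barrier in electronic energy above the reactant at its lowest located minimum in the gas phase, always with the saddle point and the minima on both sides as optimised at B3LYP-D3(BJ)/def2-SVP, comes to 30.9 kcal/mol at B3LYP-D3(BJ)/def2-SVP, 34.4 kcal/mol at M06-2X/6-311+G(d,p), 35.9 kcal/mol at M06-2X/6-31G(d), 34.4 kcal/mol at ωB97M-V/def2-TZVP, 35.8 kcal/mol at ωB97X-D/6-311+G(d,p) and 36.8 kcal/mol at ωB97X-D/def2-SVP.

The last question concerns the two ends of the step, and I keep the same order again. The step has a reaction energy of -2.6 kcal/mol in electronic energy between the separate, relaxed molecules of the two sides at B3LYP-D3(BJ)/def2-SVP in the gas phase. Next I set down a reaction energy of 0.8 kcal/mol in electronic energy between the separate, relaxed molecules of the two sides at M06-2X/6-311+G(d,p)//B3LYP-D3(BJ)/def2-SVP in the gas phase, and beside it a reaction energy of 2.4 kcal/mol in electronic energy between the separate, relaxed molecules of the two sides at M06-2X/6-31G(d)//B3LYP-D3(BJ)/def2-SVP in the gas phase. The name that stands alone gives a reaction energy of 2.2 kcal/mol in electronic energy between the separate, relaxed molecules of the two sides at ωB97M-V/def2-TZVP//B3LYP-D3(BJ)/def2-SVP in the gas phase. The closing pair gives a reaction energy of 3.1 kcal/mol in electronic energy between the separate, relaxed molecules of the two sides at ωB97X-D/6-311+G(d,p)//B3LYP-D3(BJ)/def2-SVP in the gas phase and a reaction energy of 3.9 kcal/mol in electronic energy between the separate, relaxed molecules of the two sides at ωB97X-D/def2-SVP//B3LYP-D3(BJ)/def2-SVP in the gas phase.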